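The structures as drawn, `CC(N1[C@@H](C)Cc2c(ncnc2Oc2cc3ccn(c3cc2)C(N(C[CH:6]=[CH2:7])c2noc(C3(CC3)C(F)(F)F)[c:3]2)=O)C1)=O>>n1c2c(c(Oc3ccc4n(ccc4c3)C(N3C[C@H:6]([c:3]4c(C5(C(F)(F)F)CC5)onc34)[CH2:7])=O)nc1)C[C@@H](N(C(C)=O)C2)C`, place the unpaired electron on C3, a carbon of the isoxazole ring. One ring neighbour of C3 carries a cyclopropane ring bearing a trifluoromethyl group. The other ring neighbour carries a urea nitrogen, and that nitrogen also bears the allyl group, with C6 as its internal carbon and C7 as its terminal carbon. The new bond C6-C3 forms, C7-C6 drops to a single bond, and the unpaired electron sits on C7 in the product. The change drawn is a closure of a five-membered ring by an aryl radical on an allyl group.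

The forecaster reasoned that a sigma radical with high s character would be very reactive, and that the forming bond should be long at the transition state. It expected the outward splay of the exocyclic bonds on a five-membered ring to turn the orbital at C3 away from the allyl arm. It also expected the fusion of a second five-membered ring to cost energy at the transition state. Holding the allyl arm near C3 should cost energy too, and freezing its rotations should add an entropic penalty. The awkward orbital direction and the ring fusion should make the forming bond slightly shorter than for a radical on a benzene framework.

The allyl double bond shows C7-C6 at 1.32 Å at the path's start. The saddle point has C6-C3 measuring 2.32 Å at the transition state, next to C7-C6 measuring 1.34 Å at the saddle point. The guess of 2.25 Å for C6-C3 is 0.07 Å shorter than the calculated value. The closed ring has a C6-C3 separation of 1.51 Å at the product end of the path, together with C7-C6 measuring 1.49 Å in the path's last minimum.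

How high does the barrier lie? Behind the energies and geometries stands OrbMol v2, which is a neural network potential. The scale is gas-phase free energy (298 K and 1 atm, low modes after Grimme), from the reactant-side minimum. The ring closure has a 2.5 kcal/mol barrier. The blind guess of 10.0 kcal/mol for the barrier lies 7.5 kcal/mol over the calculated value. The step as a whole has a reaction energy that comes to -34.8 kcal/mol from one end of the path to the other. The path was traced from one starting conformer. The potential imitates ωB97M-V/def2-TZVPD.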